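I start where the forecaster started. It could see the structures, the bonds that change, the level and the medium. It could see no number from the calculation.

Here is the step as drawn: `COC(=O)[C:2]#[N+:1][N-:8]C.C=[C:4]=[CH2:7]>>C=[C:4]1[N:8](C)[N:1]=[C:2](C(=O)OC)[CH2:7]1`.

The step drawn here, read from left to right, is a 1,3-dipolar cycloaddition of a nitrile imine to an alkene.

Partner A is `C[N-:8][N+:1]#[C:2]C(=O)OC`, which bears N1, C2 and N8, and partner B is `C=[C:4]=[CH2:7]`, which bears C4 and C7.

I read the drawing before anything else. C2 carries the ester group. N8 carries the methyl group. C4 is the central carbon of partner B, and C7 is one of its two terminal methylene carbons. Two bonds form, C2-C7 and N8-C4. The new ring has five atoms: N1, C2, C7, C4 and N8. C4 keeps a double bond to the other methylene, outside the ring.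

Now the forecast. The forecaster reasoned that partner A would be a reactive, high-energy dipole. It expected the ring closure to release a great deal of energy. It concluded that the barrier above the complex would be low. The forecaster thought that the carbon end of the dipole would bond ahead of the nitrogen end. It judged the methylene end C7 easy to reach, and it expected C2-C7 to be the shorter forming bond. It expected N8-C4 to stay longer because the central carbon C4 would have to rehybridize more. The forecaster concluded that a large energy release and long forming bonds would make the transition state early.

Now I go to the calculation. I take geometry before energy. The path has a single stage. The path crosses its saddle point with a single imaginary frequency of 322i cm-1.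

I start with the carbon-carbon bond. My anchor for it is C2-C7 at 1.51 Å at the product end of the path. Then I step back along the path to C2-C7 at 2.31 Å at the transition state. The forecast of 2.20 Å for C2-C7 was 0.11 Å too short, which counts as a hit.

The nitrogen-carbon bond gets the same treatment. Its anchor is N8-C4 at 1.40 Å at the product end of the path. Back along the path stands N8-C4 at 2.49 Å at the transition state. The forecast of 2.60 Å for N8-C4 was 0.11 Å too long, which counts as a hit.

What does the motion across the saddle do with these two bonds? C2-C7 makes up 62% of the stretching of the two forming bonds in the imaginary mode, and N8-C4 makes up 38% of the stretching of the two forming bonds in the imaginary mode.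

Next I turn to what the climb costs. The level is PBE0-D3(BJ)/def2-TZVP//B3LYP-D3(BJ)/def2-SVP in the gas phase and the energies are given in electronic energy, unless something else is named; a barrier is counted from the complex of the two partners. Which pair of frontier orbitals lies closer? The gap from the HOMO of partner B to the LUMO of partner A at B3LYP-D3(BJ)/def2-SVP, 6.1 eV, is smaller than the gap from the HOMO of partner A to the LUMO of partner B at B3LYP-D3(BJ)/def2-SVP, 6.8 eV. Now the cost of bending the partners. The electronic distortion energy of partner B at B3LYP-D3(BJ)/def2-SVP in the gas phase, 4.4 kcal/mol, is smaller than that of partner A, 11.3 kcal/mol. Once bent, the two partners meet with an electronic interaction energy of -10.9 kcal/mol between the two distorted partners at the transition state at B3LYP-D3(BJ)/def2-SVP in the gas phase.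

Now the heights. I note a 4.9 kcal/mol barrier in electronic energy above the separated molecules at B3LYP-D3(BJ)/def2-SVP in the gas phase. The height I am after is a 13.0 kcal/mol barrier in electronic energy above the complex of the two partners at PBE0-D3(BJ)/def2-TZVP//B3LYP-D3(BJ)/def2-SVP in the gas phase. The blind forecast of 11.0 kcal/mol for the barrier in electronic energy above the complex of the two partners at PBE0-D3(BJ)/def2-TZVP//B3LYP-D3(BJ)/def2-SVP in the gas phase was 2.0 kcal/mol too low, which counts as a hit. For the whole step I write down a reaction energy in electronic energy between the minima at the two ends of the path at PBE0-D3(BJ)/def2-TZVP//B3LYP-D3(BJ)/def2-SVP in the gas phase that comes to -82.9 kcal/mol.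

One question remains, and it needs a definition. By bond order is meant the Wiberg bond order in the IAO basis, by charge the IAO charge, at B3LYP-D3(BJ)/def2-SVP. How far have the bonds come? The two new bonds show a bond order of 0.24 for C2-C7 at the transition state and a bond order of 0.16 for N8-C4. The old bonds show a bond order of 1.97 for C2-N1, a bond order of 1.73 for C7-C4 and a bond order of 1.54 for N8-N1. I put the new bonds on a scale. C2-C7 stands at 24% of its change in bond order, and N8-C4 stands at 15% of its change in bond order. On average the two forming bonds stand at 19% of their change in bond order. The blind forecast that the transition state would be early holds: the saddle point is early.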